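Student: How can I put a number on the barrier of a nitrile turning into an isocyanide before anything is computed for my own molecule?

Tutor: Begin with the drawings. The reactant `C1N[C@H:8]1[C:3]#[N:5]` carries a cyano group on C8, a carbon of a three-membered ring that also holds a nitrogen and a methylene carbon. In the product `C1N[C@H:8]1[N+:5]#[C-:3]` the same two-atom group is attached to C8 through its nitrogen. Two bonds change: N5-C8 forms and C3-C8 breaks. The triple bond between C3 and N5 is drawn on both sides, and the small ring is drawn the same on both sides. At the saddle point the reacting atoms C3, N5 and C8 form a ring of three atoms. Which other reactions change the same two bonds, and what do their barriers say about yours?

The class is defined by the bonds that form and break (N5-C8 forms, and C3-C8 breaks), by one reactant molecule and by the data set of Grambow, Pattanaik and Green, computed anew at B3LYP-D3(BJ)/def2-SVP; nothing else is shared by rule. The numbers of the class are counted over 49 of the reactions of this class from the data set of Grambow, Pattanaik and Green that we have computed anew, drawn by lot, each with a path of our own that joins its two ends.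

Before you lean on such a collection, ask how close it comes when it is tested on itself. For the energies that come now, the level is ωB97M-V/def2-TZVP//B3LYP-D3(BJ)/def2-SVP in the gas phase and the energies are given in electronic energy, unless something else is named; a barrier is counted from the minimum at the reactant end of the path. The test over the counted reactions yields a mean absolute error of 6.3 kcal/mol for the card's own estimate of the barrier in electronic energy (the median of the other members), each member left out in turn. Keep that number beside whatever the card tells you next.

Now the anchor. Where does the middle of the collection lie? The counted reactions have a median barrier of the class of 58.4 kcal/mol in electronic energy above the minimum at the reactant end of the path. How wide is the spread around it? At one end stands a 10th-percentile barrier of the class of 50.4 kcal/mol. At the other end stands a 90th-percentile barrier of the class of 62.9 kcal/mol. The median is a starting value; it is not the barrier of your own reaction.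

What does this give for your molecule? Here the class card's estimate of 58.4 kcal/mol for the barrier in electronic energy above the minimum at the reactant end of the path at ωB97M-V/def2-TZVP//B3LYP-D3(BJ)/def2-SVP in the gas phase, made without this reaction, came out 0.3 kcal/mol too low. That clause already holds the comparison, yet you want the calculated values themselves as well. For this rearrangement the calculation finds a barrier of 58.7 kcal/mol in electronic energy above the minimum at the reactant end of the path at ωB97M-V/def2-TZVP//B3LYP-D3(BJ)/def2-SVP in the gas phase. And where does the isocyanide end up relative to the nitrile? The two ends of the path are separated by a reaction energy of 19.4 kcal/mol in electronic energy between the minima at the two ends of the path at ωB97M-V/def2-TZVP//B3LYP-D3(BJ)/def2-SVP in the gas phase.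

The same way of working applies to the geometry of the saddle point. How long are the two changing bonds there across the collection? For the forming bond the spread runs between a 10th-percentile N5-C8 length of 1.74 Å at the transition states of the class and a 90th-percentile N5-C8 length of 2.04 Å. For the breaking bond the counted saddle points have a median C3-C8 length of 1.80 Å. Turned into estimates for your reaction, the class card's estimate of 1.85 Å for N5-C8 at the transition state, made without this reaction, came out 0.02 Å too short. For the other bond, the class card's estimate of 1.80 Å for C3-C8 at the transition state, made without this reaction, came out 0.06 Å too long. The optimised saddle point of this reaction itself has lengths of 1.87 Å for N5-C8 and 1.74 Å for C3-C8 at the transition state. As for its place along the path, the transition state is central.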